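The dipole `O=C1CC[N+:3](=[CH2:1])[N-:6]1` is built on a five-membered ring that holds a carbonyl group. C1 is a methylene end with nothing but hydrogen on it, doubly bonded to N3, the ring atom with the formal positive charge. N6, the ring atom with the formal negative charge, is joined to N3 on one side and to the carbonyl carbon on the other. From N3 the ring runs on through two methylene groups to that same carbonyl carbon. The imine `C[N:2]=[CH2:9]` has a methyl group on N2, and C9 is again a methylene end. The product as drawn, `C[N:2]1[CH2:1][N:3]2CCC(=O)[N:6]2[CH2:9]1`, carries no formal charges, and its second five-membered ring shares two nitrogen atoms with the first.

The step drawn here, read from left to right, is a 1,3-dipolar cycloaddition of an azomethine imine to an imine.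

Two bonds form, C1-N2 and N6-C9, while C1-N3 drops to a single bond and N2-C9 drops to a single bond. Each new bond joins a methylene end to a nitrogen atom. N2 thus ends up joined to the methyl group, C1 and C9. The path treated here is the endo one: the methyl group on N2 points to the side of N3, the dipole's middle atom.

What follows is electronic energy at B3LYP-D3(BJ)/def2-SVP in the gas phase wherever nothing else is named, with each barrier counted from the complex of the two partners. The bond orders are of Wiberg's kind, in the IAO basis.

Following the path from the reactant end, the first thing to fix is the position of the saddle point. Where on the path does the transition state lie? The transition state comes at 39% of the stretch of the path in which the bonds change. The atoms to inspect at that point are C1, N2, N6 and C9. 39% into the stretch of the path in which the bonds change, the electronic energy at B3LYP-D3(BJ)/def2-SVP in the gas phase stands at 9.8 kcal/mol above the complex of the two partners; C1-N2 is 1.95 Å long (bond order 0.45), N6-C9 is 2.30 Å long (0.27). For the step as a whole, the climb comes out as a barrier of 9.8 kcal/mol in electronic energy above the complex of the two partners at B3LYP-D3(BJ)/def2-SVP in the gas phase. Beside it stands a barrier of 12.6 kcal/mol in electronic energy above the complex of the two partners at ωB97M-V/def2-TZVP//B3LYP-D3(BJ)/def2-SVP in the gas phase.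

How far have the bond changes come at the transition state? Judged by how far the bond changes have come at the transition state, 34% on average (under 40% early, over 60% late), the transition state is early; the per cent of the stretch says where it lies on the way, which is another measure. Which of the two new bonds has come further at that point? At the transition state, C1-N2 is further along than N6-C9. Do C1-N2 and N6-C9 change together or one after the other? Along the path C1-N2 changes before N6-C9. In figures, C1-N2 reaches half of its change at 43% of the stretch of the path in which the bonds change, and N6-C9 reaches half of its change at 65% of that stretch. The path runs in one stage.

Past the saddle point, the atoms to watch remain C1, N2, N6 and C9. 74% into the stretch of the path in which the bonds change, the electronic energy at B3LYP-D3(BJ)/def2-SVP in the gas phase stands at 3.1 kcal/mol below the complex of the two partners; C1-N2 is 1.49 Å long (bond order 0.93), N6-C9 is 1.98 Å long (0.58). At 74% of that stretch the path is not yet at its end: the energy there lies 23.3 kcal/mol above the minimum at the product end of the path. In the calculation, the step has a reaction energy in electronic energy between the minima at the two ends of the path at B3LYP-D3(BJ)/def2-SVP in the gas phase that comes to -26.4 kcal/mol.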